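Start with what the drawings give. The azide `COC(=O)[N:1]=[N+:2]=[N-:4]` carries its ester group on N1; N2 in the middle has the formal plus charge, and N4 at the far end has the formal minus charge and bears no substituent. The alkyne `COC[C:8]#[C:5]C` has two different ends: C5 bears a methyl group and C8 bears a methoxymethyl group. N1 and N4 are the azide ends that can bond, C5 and C8 are the alkyne ends, so there are two ways to pair them.

Path 2 is `COC(=O)[N:1]=[N+:2]=[N-:4].COC[C:8]#[C:5]C>>COC[c:8]1[n:1](C(=O)OC)[n:2][n:4][c:5]1C`: N1-C8 and N4-C5 form. Its product `COC[c:8]1[c:5](C)[n:4][n:2][n:1]1C(=O)OC` puts C8, with the methoxymethyl group, directly on the ester-bearing N1, and C5, with the methyl group, on N4. Path 1 is `COC(=O)[N:1]=[N+:2]=[N-:4].COC[C:8]#[C:5]C>>COC[c:8]1[n:4][n:2][n:1](C(=O)OC)[c:5]1C`: N1-C5 and N4-C8 form. Its product `COC[c:8]1[n:4][n:2][n:1](C(=O)OC)[c:5]1C` swaps the pairing: C5 with its methyl group sits on N1, and C8 with its methoxymethyl group sits on N4. Each drawn product is a ring of five atoms with N2 between N1 and N4. The same atoms make up both rings, and the connections differ.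

The forecaster reasoned that the ester group would make the azide electron-poor. It reasoned that the occupied pi system of the alkyne would then interact with the empty pi system of the azide. The forecaster thought that this empty orbital would be concentrated on N4, the electrophilic end. It argued that the methyl group on C5 would push occupied density toward C8, and that the methoxymethyl group would not oppose this. The forecaster concluded that C8 should bond to N4, the pairing of path 1. The forecaster argued that the methoxymethyl group would get in the way of the ester group on path 2. It judged that the small methyl group would sit beside N1 on path 1 without that trouble. The forecaster expected that path 1 would have the lower barrier.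

Here the level is ωB97M-V/def2-TZVP//B3LYP-D3(BJ)/def2-SVP in the gas phase, energies are told in electronic energy and a barrier is measured from the separated molecules, save where something else is named. The blind forecast that path 1 would have the lower barrier does not hold: the barrier in electronic energy above the separated molecules at ωB97M-V/def2-TZVP//B3LYP-D3(BJ)/def2-SVP in the gas phase on path 1, 19.8 kcal/mol, and that on path 2, 20.3 kcal/mol, are about the same.

Now the saddle points. On both paths the reacting atoms form a ring of five atoms there. Look at the forming bonds in the computed structure with the methoxymethyl carbon on N1: N4-C5 at the transition state of path 2, 2.14 Å, is shorter than N1-C8, 2.25 Å. Now the computed structure with the methyl carbon on N1: N4-C8 at the transition state of path 1, 2.13 Å, is shorter than N1-C5, 2.28 Å.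

Bond orders are Wiberg bond orders in the IAO basis, at B3LYP-D3(BJ)/def2-SVP. How far along is each saddle point? The transition state is early in both paths. Setting the two side by side, the two paths are about the same in the mean share of their change in bond order that the two forming bonds have made and the synchronicity, all at the transition state.

Back to the energies of the two saddle points. In the calculation, the barrier in electronic energy above the separated molecules at ωB97M-V/def2-TZVP//B3LYP-D3(BJ)/def2-SVP in the gas phase of path 2 and that of path 1 lie 0.5 kcal/mol apart, which counts as about the same. Path 1 and path 2 lie too close to name a winner.

The calculation then compares the two ring products: the reaction energy in electronic energy between the separate, relaxed molecules of the two sides at ωB97M-V/def2-TZVP//B3LYP-D3(BJ)/def2-SVP in the gas phase on path 2, -65.8 kcal/mol, is higher than that on path 1, -67.6 kcal/mol. A last look goes to the method used for the geometries: the barrier in electronic energy above the separated molecules at B3LYP-D3(BJ)/def2-SVP in the gas phase on path 1, 13.0 kcal/mol, and that on path 2, 13.6 kcal/mol, are about the same.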